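Start with the groups on the reacting atoms, and keep the drawing in front of you: `CC[CH:3]=[N+:5]=[N-:6].C/[N:4]=[CH:1]/CC(F)(F)F>>CC[C@H:3]1[N:5]=[N:6][N:4](C)[C@@H:1]1CC(F)(F)F`. The step drawn here, read from left to right, is a 1,3-dipolar cycloaddition of a diazo compound to an imine. What do you find on the left? In the diazo compound, C3 carries an ethyl group and one hydrogen, and a double bond ties it to N5, the nitrogen with the formal plus charge. N6, at the end of the chain, bears the formal minus charge. The imine has a methyl group on N4, and a double bond joins N4 to C1. And C1? It carries one hydrogen and a methylene group that ends in a trifluoromethyl group. Now turn to the right side, where you find one molecule: a ring of five atoms, running C3, N5, N6, N4, C1, with no formal charges. Which bonds are new there? Two bonds form: C3-C1 links the two carbons, and N6-N4 links the two nitrogens. What is gone? No pair of atoms comes apart, but C3-N5 drops to a single bond. C1-N4 drops to a single bond as well. The one double bond of the ring lies between N5 and N6. Both C3 and C1 are drawn as stereocentres, each with one hydrogen.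
All energies are electronic energies in the gas phase; both levels are run on one set of geometries, from B3LYP-D3(BJ)/def2-SVP; reaction energies are differences between the separate, relaxed molecules of the two sides. This step's reaction energy is -22.3 kcal/mol at B3LYP/def2-SVP and -30.3 kcal/mol at B3LYP-D3(BJ)/def2-SVP: the reaction energy shifts by -8.0 kcal/mol. In this class, with 68 steps counted, shifts run from -9.2 kcal/mol to -6.0 kcal/mol in eight cases of ten, with a median of -7.8 kcal/mol; this step, one of those counted, lies inside that span. Given a further step of the class, take 7.8 kcal/mol off the value at B3LYP/def2-SVP, and the result estimates that step's reaction energy at B3LYP-D3(BJ)/def2-SVP, allowing 1.8 kcal/mol, as far as that span reaches from the median; what the margin covers is the shift's spread among the counted steps, not the error of either level. Applied to this step, the rule turns -22.3 kcal/mol into -30.1 kcal/mol (less 7.8 kcal/mol), where B3LYP-D3(BJ)/def2-SVP gives -30.3 kcal/mol, a gap of 0.2 kcal/mol, inside the margin.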